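I start with what is drawn. One partner is `[CH:4]#[N+:7][O-:1]`. It has three heavy atoms in a row. C4 carries a hydrogen and is triply bonded to N7. N7 has the formal positive charge. O1 sits at the other end with the formal negative charge.

The other partner is `CC[C:9]#[C:3]C(=O)OC`. Its triple bond joins C9 and C3. C9 carries an ethyl group. C3 carries the methyl ester group. The two alkyne carbons are differently substituted.

The product is `CC[c:9]1[o:1][n:7][cH:4][c:3]1C(=O)OC`. I trace its ring: C9, O1, N7, C4, C3 and back to C9. That makes five members. The ethyl group is still on C9 and the ester group is still on C3. C4 keeps its hydrogen.

Now I list the bonds. C4-C3 forms. O1-C9 forms. That closes the ring. Within the three-atom partner the C4-N7 triple bond is drawn with reduced order in the product. The same goes for the C3-C9 triple bond of the alkyne. The reacting atoms themselves make up a ring of five atoms at the saddle point.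

My questions are these. How high is the barrier? Where on the path does the transition state lie? Do the two new bonds change together or one after the other? What do the two new contacts look like close to the top, and what do they look like at the product end?

I need conventions before any number. For the energies, barriers are counted from the complex of the two partners; unless something else is named they are given in electronic energy, in the gas phase, at B3LYP-D3(BJ)/def2-SVP. For the bonding, the bond orders are of Wiberg's kind, in the IAO basis and the charges are IAO charges.

I take the height at once. The climb to the saddle point is computed as a barrier in electronic energy above the complex of the two partners at B3LYP-D3(BJ)/def2-SVP in the gas phase that comes to 17.5 kcal/mol. Beside it stands the single-point value, a barrier in electronic energy above the complex of the two partners at ωB97M-V/def2-TZVP//B3LYP-D3(BJ)/def2-SVP in the gas phase that comes to 18.7 kcal/mol.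

Next, the place of the top. In the calculation, the transition state lies at 21% of the stretch of the path in which the bonds change. As a verdict on that place, judged by how far the bond changes have come, the transition state is early.

I now walk the path from the reactant end. I stop close to the saddle point and look at the two contacts between the partners, carbon to carbon and oxygen to carbon. There, 24% into the stretch of the path in which the bonds change, the electronic energy at B3LYP-D3(BJ)/def2-SVP in the gas phase stands at 17.3 kcal/mol above the complex of the two partners; C4-C3 is 2.18 Å long (bond order 0.30), O1-C9 is 2.39 Å long (0.21).

That gives me both lengths and both bond orders at one place. I leave them as they stand and ask about the sequence over the whole path. On that, along the path O1-C9 lags behind C4-C3. The halfway marks put places on it: C4-C3 is half changed at 41% of the stretch of the path in which the bonds change, and O1-C9 is half changed at 58% of that stretch. As for the number of stages, along the path the bonds change in one stage.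

What remains is the product end. I look at the same two bonds again, now as ring bonds next to the ethyl and ester groups, and at the energy relative to the starting complex. At the end of the walk, 97% into the stretch of the path in which the bonds change, the electronic energy at B3LYP-D3(BJ)/def2-SVP in the gas phase stands at 58.9 kcal/mol below the complex of the two partners; C4-C3 is 1.46 Å long (bond order 1.17), O1-C9 is 1.47 Å long (1.08).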